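The problem as it is set: take `[H]/N=[C:7](/[CH:5]=[C:9]=[CH2:3])[CH3:1]>>N=[C:7]=[CH2:1].[CH3:3][C:9]#[CH:5]`. How high is the barrier above the reactant, and what are the lengths of C3-H1, C1-H1 and C7-C5 at the transition state?

The saddle point and the energies are the RGD1 data set's: electronic energies at B3LYP-D3/TZVP in the gas phase, each side as the set optimised it, each molecule on its own. The set assigned the saddle point to this reaction with a trained classifier and reports no path followed from it at a DFT level. Bond orders (Wiberg, IAO basis) and IAO charges are ours, at B3LYP-D3(BJ)/def2-SVP on the set's geometries.

I read the drawing. In the reactant C7 is the imine carbon. It carries a methyl group, C1 with H1, and an allenyl chain that runs C5, C9, C3. In the products the former H1 sits on C3. So C3-H1 forms. C1-H1 breaks. C7-C5 breaks. That gives two molecules, `[CH2:1]=[C:7]=N` and `[CH:5]#[C:9][CH3:3]`. The reacting atoms H1, C1, C7, C5, C9 and C3 form a ring of six atoms at the transition state. I commit to that ring.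

Now the height. The forecaster reasoned that the imine nitrogen makes the methyl hydrogen easier to hand over. It thought that the allene terminus should accept a hydrogen readily. The forecaster argued that a methyl carbon-hydrogen bond and a carbon-carbon bond must both be largely broken at the top, so it expected a costly climb to products that should lie above the reactant. For the geometry, one would expect the hydrogen roughly between its two carbons, somewhat closer to C1. The forecaster pictured the carbon-carbon bond as stretched but not severed.

I turn to the computed energies. The calculation finds a barrier above the reactant that comes to 74.5 kcal/mol. The blind forecast of 42.0 kcal/mol for the barrier came out 32.5 kcal/mol too low. The two sides differ by a reaction energy of 34.1 kcal/mol. For the way back there is a reverse barrier of 40.5 kcal/mol above the separate products.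

Next, where is the hydrogen? The optimised saddle point has 1.26 Å for C3-H1 and 1.58 Å for C1-H1 and 2.05 Å for C7-C5 at the transition state. The guess that the hydrogen would sit somewhat closer to C1 did not hold, as it sits closer to C3. On the new bond to hydrogen: the forecast of 1.42 Å for C3-H1 came out 0.16 Å too long. As for the cleaving carbon-carbon bond, the forecast of 2.12 Å for C7-C5 came out 0.07 Å too long, which counts as a hit.

How far has each bond come? In bond order, on average the three forming and breaking bonds stand at 63% of their change in bond order.

The answer: a barrier of 74.5 kcal/mol above the reactant at B3LYP-D3/TZVP; C3-H1 at 1.26 Å and C1-H1 at 1.58 Å and C7-C5 at 2.05 Å at the transition state.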